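`COC/[CH:2]=[CH:1]/[CH2:9][B:7](OC)OC`

What is drawn? B7 carries two methoxy groups and sits on C9, a methylene end joined to C1. C1 is double-bonded to C2, and C2 carries the methoxymethyl group. The reaction as drawn is `COC/[CH:2]=[CH:1]/[CH2:9][B:7](OC)OC>>COC[C@H:2]([CH:1]=[CH2:9])[B:7](OC)OC`. On the right, B7 sits on C2 and still carries both methoxy groups. C2 keeps the methoxymethyl group. The double bond now joins C1 and C9. Both sides hold the same atoms: nothing leaves and nothing joins. I fix the bond list now. B7-C2 forms and B7-C9 breaks. C9-C1 rises to a double bond, and C1-C2 drops to a single bond.

The step drawn here, read from left to right, is a 1,3-borotropic shift of an allylboron compound.

The forecaster reasoned from the structures alone that lone pairs of the two methoxy groups would blunt the Lewis acidity of boron. That should weaken the stabilising contact in a bridged structure and raise the barrier. The forecaster pictured boron bridging C9 and C2 in a single cyclic transition state. With one transition state and no intermediate, the path should run in one stage. The forecaster argued that the bond to C9 would have to loosen before boron could reach C2. It expected B7-C9 to change before B7-C2. The forecaster reasoned that turning an internal alkene into a terminal one would put the product above the reactant. It judged that this would place the transition state centrally.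

I need energies now. The level is B3LYP-D3(BJ)/def2-SVP in the gas phase and the energies are given in electronic energy, unless something else is named; a barrier is counted from the minimum at the reactant end of the path. Bond orders are Wiberg bond orders in the IAO basis.

I look at B7 and its two bonds, B7-C2 and B7-C9. At 25% of the stretch of the path in which the bonds change the electronic energy at B3LYP-D3(BJ)/def2-SVP in the gas phase is 26.9 kcal/mol above the minimum at the reactant end of the path, with B7-C2 at 2.38 Å (bond order 0.14), B7-C9 at 1.60 Å (0.88).

Where does the transition state lie? The transition state lies at 58% of the stretch of the path in which the bonds change. The blind forecast that the transition state would be central holds: judged by how far the bond changes have come at the transition state, 50% on average (under 40% early, over 60% late), the transition state is central; the per cent of the stretch says where it lies on the way, which is another measure.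

How high is the climb? The calculation gives a barrier in electronic energy above the minimum at the reactant end of the path at ωB97M-V/def2-TZVP//B3LYP-D3(BJ)/def2-SVP in the gas phase that comes to 39.6 kcal/mol. Next to it stands a barrier in electronic energy above the minimum at the reactant end of the path at B3LYP-D3(BJ)/def2-SVP in the gas phase that comes to 40.3 kcal/mol. The blind forecast of 36.0 kcal/mol for the barrier in electronic energy above the minimum at the reactant end of the path at B3LYP-D3(BJ)/def2-SVP in the gas phase came out 4.3 kcal/mol too low.

Do the two bonds at boron change together or one after the other? B7-C2 is half changed at 56% of the stretch of the path in which the bonds change. B7-C9 is half changed at 60% of that stretch. The blind forecast that B7-C9 would change before B7-C2 along the path stays open: the calculation does not settle it.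

How many stages does the path have? The forecast that the path would run in one stage holds: the path runs in one stage.

I return to B7-C2 and B7-C9. At 99% of the stretch of the path in which the bonds change the electronic energy at B3LYP-D3(BJ)/def2-SVP in the gas phase is 18.1 kcal/mol above the minimum at the reactant end of the path, with B7-C2 at 1.60 Å (bond order 0.88), B7-C9 at 2.55 Å (0.09). The point at 99% of that stretch is not the path's end: its energy stands 15.5 kcal/mol above the minimum at the product end of the path. I end on a reaction energy of 2.6 kcal/mol in electronic energy between the minima at the two ends of the path at B3LYP-D3(BJ)/def2-SVP in the gas phase.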